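What is the barrier of the step `COC(=O)C[C:8]#[CH:5].C1CO[BH:9]O1>>COC(=O)C[C:8](=[CH2:5])[B:9]1OCCO1`, and how does its value depend on the kind of energy and the starting point of the count?

In the alkyne, C5 carries one hydrogen and is joined by the triple bond to C8. C8 carries a methylene group, and that methylene group is attached to the carbonyl carbon of the methyl ester. In the other partner, B9 carries H9 and two oxygens. The ring of the borane has five members: one boron, two oxygens and two carbons. Comparing the two sides of the drawing, C8-B9 forms, C5-H9 forms and B9-H9 breaks in the same step.

As drawn, from left to right, this step is a hydroboration of an alkyne by a free monomeric borane, boron and hydrogen adding to one side over four centres.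

How high is the saddle point of this step? Which number belongs to which kind of energy, and from which zero is each one counted?

Here the level is ωB97M-V/def2-TZVP//B3LYP-D3(BJ)/def2-SVP in the gas phase, energies are told in electronic energy and a barrier is measured from the separated molecules, save where something else is named. The step starts with a barrier that comes to 32.3 kcal/mol above the separated molecules, in electronic energy at ωB97M-V/def2-TZVP//B3LYP-D3(BJ)/def2-SVP in the gas phase. With the zero-point term included, the step has a barrier that comes to 33.0 kcal/mol above the separated molecules, in electronic energy with zero-point energy at ωB97M-V/def2-TZVP//B3LYP-D3(BJ)/def2-SVP in the gas phase. The next kind of energy brings a barrier that comes to 32.2 kcal/mol above the separated molecules, in enthalpy at ωB97M-V/def2-TZVP//B3LYP-D3(BJ)/def2-SVP in the gas phase.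

The quantity that enters the rate constant is the gap between the saddle point and the starting state at a given temperature and standard state, with thermal motion included. The harmonic treatment gives a barrier that comes to 46.6 kcal/mol above the separated molecules, in free energy (harmonic, 1 atm) at ωB97M-V/def2-TZVP//B3LYP-D3(BJ)/def2-SVP in the gas phase. The treatment of the low modes gives a barrier that comes to 46.4 kcal/mol above the separated molecules, in free energy (low modes after Grimme, 1 atm) at ωB97M-V/def2-TZVP//B3LYP-D3(BJ)/def2-SVP in the gas phase. The other standard state brings a barrier that comes to 44.7 kcal/mol above the separated molecules, in free energy (harmonic, 1 M) at ωB97M-V/def2-TZVP//B3LYP-D3(BJ)/def2-SVP in the gas phase, and with the low modes treated it brings a barrier that comes to 44.5 kcal/mol above the separated molecules, in free energy (low modes after Grimme, 1 M) at ωB97M-V/def2-TZVP//B3LYP-D3(BJ)/def2-SVP in the gas phase.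

From where is the barrier counted? One zero is the pair of separated molecules, and the other is the complex that they form. From the complex, the step has a barrier that comes to 39.3 kcal/mol above the complex of the two partners, in electronic energy at ωB97M-V/def2-TZVP//B3LYP-D3(BJ)/def2-SVP in the gas phase. The same zero carries a barrier that comes to 40.0 kcal/mol above the complex of the two partners, in free energy (low modes after Grimme, 1 atm) at ωB97M-V/def2-TZVP//B3LYP-D3(BJ)/def2-SVP in the gas phase.

How far apart do the two zeros lie? Counted from the complex of the two partners the barrier in electronic energy at B3LYP-D3(BJ)/def2-SVP in the gas phase is 10.5 kcal/mol higher than counted from the separated molecules. Keep basis-set superposition in mind: with a double-zeta basis, partners that sit close use each other's basis functions, so the complex and the saddle point both come out a few kcal/mol too low relative to the separated molecules.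

Where does the step lead? The step has a reaction energy of -44.8 kcal/mol between the minima at the two ends of the path, in electronic energy at B3LYP-D3(BJ)/def2-SVP in the gas phase. The same path has a reaction energy of -44.5 kcal/mol between the minima at the two ends of the path, in electronic energy at ωB97M-V/def2-TZVP//B3LYP-D3(BJ)/def2-SVP in the gas phase.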